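`Br[C:6]#[N+:1][O-:4].CC(C)[C:3](C)=[CH2:2]`

When people quote the barrier of this reaction, which number do they mean?

Begin with the ring of five atoms in which the bonds change, C6, N1, O4, C2 and C3: `Br[C:6]#[N+:1][O-:4].CC(C)[C:3](C)=[CH2:2]>>CC(C)[C@@:3]1(C)[C:6](Br)=[N:1][O:4][CH2:2]1`. On the left, C6 carries the bromine and a triple bond to N1, and N1 is joined to O4, with a formal positive charge on N1 and a formal negative charge on O4. The partner has a double bond between C3 and C2: C2 is a methylene end, and C3 bears a methyl group and an isopropyl group. Two bonds form, C6-C3 and O4-C2. C3-C2 drops to a single bond, and the product has C6-N1 drawn as a double bond. The step drawn here, read from left to right, is a 1,3-dipolar cycloaddition of a nitrile oxide to an alkene.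

One saddle point carries several correct numbers, and each needs its own description. How high is the climb? How far does that figure move when the geometry stays and the level of theory is exchanged? What happens when a continuum medium surrounds the molecules?

Fix the convention first: unless something else is named, barriers are counted from the separated molecules and given in electronic energy, in the gas phase, at ωB97M-V/def2-TZVP//B3LYP-D3(BJ)/def2-SVP. On that footing the calculation arrives at an 11.9 kcal/mol barrier at ωB97M-V/def2-TZVP//B3LYP-D3(BJ)/def2-SVP in the gas phase, in electronic energy, above the separated molecules.

Now keep the optimised structures and exchange the level: the barrier in electronic energy above the separated molecules in the gas phase, always with the saddle point and the minima on both sides as optimised at B3LYP-D3(BJ)/def2-SVP, comes to 6.6 kcal/mol at B3LYP-D3(BJ)/def2-SVP, 10.6 kcal/mol at M06-2X/6-31G(d), 7.7 kcal/mol at PBE0-D3(BJ)/def2-SVP, 14.1 kcal/mol at ωB97X-D/def2-TZVP and 11.9 kcal/mol at ωB97M-V/def2-TZVP. Each figure can also be read against the level that supplied the geometry. First, from B3LYP-D3(BJ)/def2-SVP to M06-2X/6-31G(d)//B3LYP-D3(BJ)/def2-SVP the barrier, counted from the separated molecules, rises by 4.0 kcal/mol; both barriers are in electronic energy in the gas phase. Next, from B3LYP-D3(BJ)/def2-SVP to PBE0-D3(BJ)/def2-SVP//B3LYP-D3(BJ)/def2-SVP the barrier, counted from the separated molecules, rises by 1.1 kcal/mol; both barriers are in electronic energy in the gas phase. Then, from B3LYP-D3(BJ)/def2-SVP to ωB97X-D/def2-TZVP//B3LYP-D3(BJ)/def2-SVP the barrier, counted from the separated molecules, rises by 7.5 kcal/mol; both barriers are in electronic energy in the gas phase.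

The medium comes last. The barrier, counted from the separated molecules, rises by 1.6 kcal/mol on the way from the gas phase into a conductor-like polarizable continuum model of acetonitrile, at B3LYP-D3(BJ)/def2-SVP, in electronic energy. Next, the barrier, counted from the separated molecules, moves by 0.6 kcal/mol on the way from the gas phase into the SMD (solvation model based on density) continuum model of acetonitrile, at B3LYP-D3(BJ)/def2-SVP, in electronic energy: the two values count as about the same. Turning to the other solvent, the barrier, counted from the separated molecules, moves by 0.9 kcal/mol on the way from the gas phase into a conductor-like polarizable continuum model of toluene, at B3LYP-D3(BJ)/def2-SVP, in electronic energy: the two values count as about the same. Finally, the barrier, counted from the separated molecules, moves by 0.7 kcal/mol on the way from the gas phase into the SMD (solvation model based on density) continuum model of toluene, at B3LYP-D3(BJ)/def2-SVP, in electronic energy: the two values count as about the same.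

Where does the step lead? The closed ring is `CC(C)[C@:3]1(C)[CH2:2][O:4][N:1]=[C:6]1Br`, with the bromine still on C6.

The step carries a reaction energy of -44.8 kcal/mol at B3LYP-D3(BJ)/def2-SVP in the gas phase, in electronic energy, between the minima at the two ends of the path. It also carries a reaction energy of -53.8 kcal/mol at ωB97M-V/def2-TZVP//B3LYP-D3(BJ)/def2-SVP in the gas phase, in electronic energy, between the minima at the two ends of the path.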